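What barrier, which bond lengths and what kind of transition state belong to the step `C=[C:5]([CH:3]=[O:7])[NH:2]C>>C=[C:5]1[O:7][CH:3]1[NH:2]C`?

The forecaster thought that this molecule should resist the change. In the reactant, N2 of the methylamino group sits on the alkene carbon C5, and C5 also bears the formyl group of C3 and O7. In the product, O7 bridges C5 and C3 in a three-membered ring, C5 keeps its methylene end and N2 sits on C3. So N2-C5 breaks while N2-C3 and C5-O7 form, and C3-O7 drops to a single bond.

The forecaster mistakenly reasoned that the nitrogen lone pair would feed through the alkene into the carbonyl group (with both groups on C5, the lone pair feeds the methylene end instead), and that losing N2-C5 would destroy this supposed stabilization. It also argued that a strong carbonyl double bond would give way to a single bond in a three-membered ring. The forecaster reasoned that the three bond changes would resist tidy staging. It concluded that the barrier and the transition state would already carry much of that cost. It expected a transition state that would resemble the product more than the reactant, and therefore a late one. For the geometry, the forecaster expected N2 to bridge C5 and C3 nearly symmetrically. The forecaster reasoned that the short carbonyl framework would hold O7 close to C5, so the forming bond should be shorter than a typical forming bond.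

Turning to the calculation, a saddle point appears with a single imaginary frequency of 381i cm-1. At the transition state the reacting atoms form a ring of four atoms. The path has a single stage.

Take N2-C3. The optimised structure has N2-C3 at 1.51 Å at the transition state. The forecast of 2.00 Å for N2-C3 came out 0.49 Å too long. The path closes with N2-C3 at 1.38 Å at the product end of the path.

Next comes C5-O7, the bond that closes the three-membered ring. The saddle point places C5-O7 at 2.25 Å at the transition state. The forecast of 1.95 Å for C5-O7 came out 0.30 Å too short. The path ends with C5-O7 at 1.34 Å at the product end of the path.

The bond that breaks has its own pair of values: the computed path starts with N2-C5 at 1.38 Å at the reactant end of the path and reaches N2-C5 at 2.10 Å at the transition state. The bridge is thus less symmetric than the forecaster expected, with N2 closer to C3 than to C5.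

The height of the step needs a convention: energies are given in electronic energy at ωB97M-V/def2-TZVP//B3LYP-D3(BJ)/def2-SVP in the gas phase, unless something else is named, and a barrier is counted from the minimum at the reactant end of the path. On the geometries optimised at B3LYP-D3(BJ)/def2-SVP, the saddle point's and those of the minima on both sides, the barrier in electronic energy above the minimum at the reactant end of the path in the gas phase comes to 92.4 kcal/mol at B3LYP-D3(BJ)/def2-SVP, 93.3 kcal/mol at M06-2X/def2-TZVP and 90.8 kcal/mol at ωB97M-V/def2-TZVP. The blind forecast of 55.0 kcal/mol for the barrier in electronic energy above the minimum at the reactant end of the path at ωB97M-V/def2-TZVP//B3LYP-D3(BJ)/def2-SVP in the gas phase came out 35.8 kcal/mol too low. The step as a whole comes with a 23.7 kcal/mol reaction energy in electronic energy between the minima at the two ends of the path at ωB97M-V/def2-TZVP//B3LYP-D3(BJ)/def2-SVP in the gas phase.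

There remains the look of the transition state, and for it by bond order is meant the Wiberg bond order in the IAO basis, by charge the IAO charge, at B3LYP-D3(BJ)/def2-SVP. The saddle point has an N2-C3 bond order of 0.82 at the transition state, a C5-O7 bond order of 0.33 and an N2-C5 bond order of 0.41. The old carbonyl bond stands at a C3-O7 bond order of 1.24. On the oxygen, the structures carry a charge of -0.38 e on O7 at the reactant end of the path and a charge of -0.60 e on O7 at the transition state. N2-C3 has made 69% of its change in bond order, while C5-O7 has made 26% of its change in bond order. For the bond that breaks, N2-C5 has made 66% of its change in bond order. On average the three forming and breaking bonds stand at 54% of their change in bond order. The blind forecast that the transition state would be late does not hold: this is a central transition state.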